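I read the drawing first: `CCC[C:1]#[N+:4][S-:3].c1csc([CH:2]=[CH2:7])n1>>CCC[C:1]1=[N:4][S:3][CH2:7][C@@H:2]1c1nccs1`. A propyl chain sits on C1. N4 is bonded to C1 and carries the formal positive charge. S3 sits on N4 and carries the formal negative charge. On the other partner a thiazole ring sits on C2, bonded through the ring carbon between sulfur and nitrogen. C7 is a bare methylene end.

I commit to the bond changes. C1-C2 forms. S3-C7 forms. C1-N4 drops to a double bond. C2-C7 drops to a single bond. The product carries a five-membered ring. As drawn, from left to right, this step is a 1,3-dipolar cycloaddition of a nitrile sulfide to an alkene.

What would a forecaster make of this from the structures alone? The forecaster reasoned that the dipole was high in energy and poorly stabilised. It expected a small frontier gap to ease the climb. It reasoned that this orientation would bring the propyl group near the thiazole ring. The forecaster expected it to cost somewhat more than the opposite orientation. For the whole step, the forecaster argued that two new sigma bonds and a ring would replace a triple and a double bond. It expected the discharge of the dipole to supply the driving force. It expected a weak sulfur-carbon bond to leave that driving force intact.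

Now I need a convention. The level is ωB97M-V/def2-TZVP//B3LYP-D3(BJ)/def2-SVP in the gas phase and the energies are given in electronic energy, unless something else is named; a barrier is counted from the separated molecules. The calculation places the saddle point at a 3.2 kcal/mol barrier in electronic energy above the separated molecules at ωB97M-V/def2-TZVP//B3LYP-D3(BJ)/def2-SVP in the gas phase. As for the height of the climb, the blind forecast of 13.0 kcal/mol for the barrier in electronic energy above the separated molecules at ωB97M-V/def2-TZVP//B3LYP-D3(BJ)/def2-SVP in the gas phase came out 9.8 kcal/mol too high.

I go through the kinds of energy one at a time. Zero-point energy comes next, and I write a 4.3 kcal/mol barrier in electronic energy with zero-point energy above the separated molecules at ωB97M-V/def2-TZVP//B3LYP-D3(BJ)/def2-SVP in the gas phase. The enthalpy of activation is the enthalpy difference between the saddle point and the starting molecules, with vibrational and thermal terms included. For that kind I write a 3.7 kcal/mol barrier in enthalpy above the separated molecules at ωB97M-V/def2-TZVP//B3LYP-D3(BJ)/def2-SVP in the gas phase. Free energy comes as an 18.0 kcal/mol barrier in free energy (harmonic, 1 atm) above the separated molecules at ωB97M-V/def2-TZVP//B3LYP-D3(BJ)/def2-SVP in the gas phase. The low modes get their own treatment, and I note an 18.6 kcal/mol barrier in free energy (low modes after Grimme, 1 atm) above the separated molecules at ωB97M-V/def2-TZVP//B3LYP-D3(BJ)/def2-SVP in the gas phase. A change of standard state leaves me with a 16.1 kcal/mol barrier in free energy (harmonic, 1 M) above the separated molecules at ωB97M-V/def2-TZVP//B3LYP-D3(BJ)/def2-SVP in the gas phase. With both changes I note a 16.7 kcal/mol barrier in free energy (low modes after Grimme, 1 M) above the separated molecules at ωB97M-V/def2-TZVP//B3LYP-D3(BJ)/def2-SVP in the gas phase.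

Where does the count start? The other starting point gives me an 11.8 kcal/mol barrier in electronic energy above the complex of the two partners at ωB97M-V/def2-TZVP//B3LYP-D3(BJ)/def2-SVP in the gas phase. The same zero carries a 14.5 kcal/mol barrier in free energy (harmonic, 1 M) above the complex of the two partners at ωB97M-V/def2-TZVP//B3LYP-D3(BJ)/def2-SVP in the gas phase.

Where does the step lead? The path closes with a -40.6 kcal/mol reaction energy in electronic energy between the minima at the two ends of the path at ωB97M-V/def2-TZVP//B3LYP-D3(BJ)/def2-SVP in the gas phase. The geometry method shows a -30.8 kcal/mol reaction energy in electronic energy between the minima at the two ends of the path at B3LYP-D3(BJ)/def2-SVP in the gas phase. The two sides show a -49.2 kcal/mol reaction energy in electronic energy between the separate, relaxed molecules of the two sides at ωB97M-V/def2-TZVP//B3LYP-D3(BJ)/def2-SVP in the gas phase. On the energy of the whole step, the blind forecast of -40.0 kcal/mol for the reaction energy in electronic energy between the separate, relaxed molecules of the two sides at ωB97M-V/def2-TZVP//B3LYP-D3(BJ)/def2-SVP in the gas phase came out 9.2 kcal/mol too high.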